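`COC(C[S:4]C)OC.[CH3:1][Br:5]`

S4 in the sulfide carries a methyl group on one side and a methylene on the other. That methylene is bonded to a carbon bearing two methoxy groups and one hydrogen. C1 in the other partner is a plain methyl carbon, and its only other neighbour is Br5. The step as drawn is `COC(C[S:4]C)OC.[CH3:1][Br:5]>>COC(C[S@+:4](C)[CH3:1])OC.[Br-:5]`. As drawn, from left to right, this step is a bimolecular alkylation of a sulfide by an alkyl halide to a sulfonium salt. The new bond S4-C1 forms and C1-Br5 breaks. Two neutral molecules go in, and a cation with positive S4 comes out beside a bromide anion.

From the structures alone, one would expect sulfur to attack the methyl carbon from the side opposite the bromine. The forecaster reasoned that a methyl carbon should offer an open target. The forecaster thought that the two oxygens would pull some electron density away from sulfur. It argued that this pull should raise the barrier slightly. The forecaster concluded that this effect should stay small. It reasoned that charge would appear from neutral partners and that the surrounding continuum should help the step along. The forecaster pictured an ordinary neutral-to-ionic substitution with a barrier to match. The continuum was expected to treat the sulfonium and the bromide well. The forecaster judged the new sulfur-carbon bond to be weaker than the carbon-bromine bond lost, probably mistakenly, as such a methyl-sulfur bond is usually somewhat the stronger of the two. On the forecaster's reasoning, the reaction should then come out close to level and lean slightly downhill.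

What a synthetic chemist wants from a result like this is a figure to plan around, and this saddle point has several, all correct. To put figures on the climb, energies are given in electronic energy at ωB97M-V/def2-TZVP//B3LYP-D3(BJ)/ma-def2-SVP (with p functions on hydrogen) in a conductor-like polarizable continuum model of acetonitrile, unless something else is named, and a barrier is counted from the separated molecules; the geometries were optimised in that medium too. The calculation finds a 16.9 kcal/mol barrier in electronic energy above the separated molecules at ωB97M-V/def2-TZVP//B3LYP-D3(BJ)/ma-def2-SVP (with p functions on hydrogen) in a conductor-like polarizable continuum model of acetonitrile. The blind forecast of 24.0 kcal/mol for the barrier in electronic energy above the separated molecules at ωB97M-V/def2-TZVP//B3LYP-D3(BJ)/ma-def2-SVP (with p functions on hydrogen) in a conductor-like polarizable continuum model of acetonitrile was 7.1 kcal/mol too high.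

That bare figure is only the first rung of a ladder. Next comes a 17.5 kcal/mol barrier in electronic energy with zero-point energy above the separated molecules at ωB97M-V/def2-TZVP//B3LYP-D3(BJ)/ma-def2-SVP (with p functions on hydrogen) in a conductor-like polarizable continuum model of acetonitrile. Enthalpy then gives a 17.6 kcal/mol barrier in enthalpy above the separated molecules at ωB97M-V/def2-TZVP//B3LYP-D3(BJ)/ma-def2-SVP (with p functions on hydrogen) in a conductor-like polarizable continuum model of acetonitrile. The activation term that goes into a rate equation is the gap between the saddle point and its starting point with all thermal terms counted in. For this step the calculation puts it as a 27.6 kcal/mol barrier in free energy (harmonic, 1 atm) above the separated molecules at ωB97M-V/def2-TZVP//B3LYP-D3(BJ)/ma-def2-SVP (with p functions on hydrogen) in a conductor-like polarizable continuum model of acetonitrile. A different handling of the low modes gives a 28.4 kcal/mol barrier in free energy (low modes after Grimme, 1 atm) above the separated molecules at ωB97M-V/def2-TZVP//B3LYP-D3(BJ)/ma-def2-SVP (with p functions on hydrogen) in a conductor-like polarizable continuum model of acetonitrile. The standard state is the remaining rung, with a 25.7 kcal/mol barrier in free energy (harmonic, 1 M) above the separated molecules at ωB97M-V/def2-TZVP//B3LYP-D3(BJ)/ma-def2-SVP (with p functions on hydrogen) in a conductor-like polarizable continuum model of acetonitrile and a 26.5 kcal/mol barrier in free energy (low modes after Grimme, 1 M) above the separated molecules at ωB97M-V/def2-TZVP//B3LYP-D3(BJ)/ma-def2-SVP (with p functions on hydrogen) in a conductor-like polarizable continuum model of acetonitrile.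

Up to here every count has begun at the separated molecules. The two partners can also sit side by side as a complex at the start of the path, and that gives a second zero. Counted from there, the climb is an 18.5 kcal/mol barrier in electronic energy above the complex of the two partners at ωB97M-V/def2-TZVP//B3LYP-D3(BJ)/ma-def2-SVP (with p functions on hydrogen) in a conductor-like polarizable continuum model of acetonitrile. Counted from the complex of the two partners the barrier in electronic energy at B3LYP-D3(BJ)/ma-def2-SVP (with p functions on hydrogen) in a conductor-like polarizable continuum model of acetonitrile is 2.3 kcal/mol higher than counted from the separated molecules. One caution: in a basis of this size each partner borrows the other's basis functions once the two are close, which lowers the complex and the transition state by a few kcal/mol against the separated molecules (basis-set superposition). The same zero in free energy gives a 21.7 kcal/mol barrier in free energy (harmonic, 1 atm) above the complex of the two partners at ωB97M-V/def2-TZVP//B3LYP-D3(BJ)/ma-def2-SVP (with p functions on hydrogen) in a conductor-like polarizable continuum model of acetonitrile.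

Now for where the step leads. The step has a reaction energy in electronic energy between the separate, relaxed molecules of the two sides at ωB97M-V/def2-TZVP//B3LYP-D3(BJ)/ma-def2-SVP (with p functions on hydrogen) in a conductor-like polarizable continuum model of acetonitrile that comes to -7.7 kcal/mol. As for the overall energy change, the blind forecast of -3.0 kcal/mol for the reaction energy in electronic energy between the separate, relaxed molecules of the two sides at ωB97M-V/def2-TZVP//B3LYP-D3(BJ)/ma-def2-SVP (with p functions on hydrogen) in a conductor-like polarizable continuum model of acetonitrile was 4.7 kcal/mol too high. The path has a reaction energy in electronic energy between the minima at the two ends of the path at ωB97M-V/def2-TZVP//B3LYP-D3(BJ)/ma-def2-SVP (with p functions on hydrogen) in a conductor-like polarizable continuum model of acetonitrile that comes to -8.4 kcal/mol. The geometry method gives a reaction energy in electronic energy between the minima at the two ends of the path at B3LYP-D3(BJ)/ma-def2-SVP (with p functions on hydrogen) in a conductor-like polarizable continuum model of acetonitrile that comes to -8.6 kcal/mol.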